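What does it take to open this four-membered ring, and how much of the ring is left at the top of the path? Let us draw it out. We start from `C[CH:5]1[C:7](=O)[C:3](N)=[C:4]1O` and want to end at `C/[CH:5]=[C:4](\O)[C:3](N)=[C:7]=O`. The ring holds C5, C7, C3 and C4. C5 carries a methyl group, C7 is the carbonyl carbon, C3 bears the amino group and C4 the hydroxyl group. Only one ring bond has to go: C5-C7 breaks. The other three ring bonds stay but shuffle. C5-C4 rises to a double bond, C4-C3 drops to a single bond, and C7-C3 rises to a double bond, so that C7 ends up doubly bonded on both sides.

Now the questions. Do these four changes happen in one go? How stretched is the breaking bond at the saddle point? Does C5 pick up charge as it lets go of the carbonyl carbon?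

On the course of events, the path runs in one stage. For the geometry, we begin with C5-C7 at 1.57 Å at the reactant end of the path, and the saddle point shows C5-C7 at 2.20 Å at the transition state. The motion across the top carries a single imaginary frequency of 388i cm-1.

To ask how much bonding remains we need a convention: the bond orders are of Wiberg's kind, in the IAO basis and the charges are IAO charges. With it we find a bond order of 0.37 for C5-C7 at the transition state, and C5-C7 stands at 62% of its change in bond order. Around the rest of the ring the calculation gives a bond order of 1.31 for C5-C4, a bond order of 1.26 for C4-C3 and a bond order of 1.31 for C7-C3. As for the position along the path, this is a late transition state.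

What about the charge on the departing carbon? We go from C5 with a charge of -0.17 e at the reactant end of the path to C5 with a charge of -0.27 e at the transition state.

Finally, the cost. For the energies, the level is B3LYP-D3(BJ)/def2-SVP in the gas phase and the energies are given in electronic energy, unless something else is named; a barrier is counted from the minimum at the reactant end of the path. This level of theory gives a barrier of 26.0 kcal/mol, and the step ends with a reaction energy of 11.0 kcal/mol between the minima at the two ends of the path at B3LYP-D3(BJ)/def2-SVP.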